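`OC[c:5]1nc[cH:7][n:3][n:9]1.CCOC(=O)C[C:2]#[CH:4]`

In this case the triazine carries a hydroxymethyl group on C5, while C7, across the six-membered ring from C5, carries hydrogen. N9 is bonded to C5, N3 is bonded to C7, and these two nitrogens are bonded to each other. On the alkyne, C4 is the terminal carbon and carries hydrogen, and C2 carries the methylene group that leads to the ethyl ester. The reaction as drawn is `OC[c:5]1nc[cH:7][n:3][n:9]1.CCOC(=O)C[C:2]#[CH:4]>>CCOC(=O)C[c:2]1[cH:7]cn[c:5](CO)[cH:4]1.[N:3]#[N:9]`. The drawing requires that C5-C4 and C7-C2 form, and that C5-N9 and N3-C7 break; N3 and N9 leave as dinitrogen. The new six-membered ring holds one nitrogen, with the hydroxymethyl group still on C5 and the ester-bearing methylene group still on C2.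

As drawn, from left to right, this step is a Diels-Alder reaction of a triazine or pyridazine with an alkyne in which dinitrogen leaves in the same kinetic step. From the saddle point the path followed at this level leads down to the aromatic ring and dinitrogen; at the bicyclic adduct's geometry, far below the saddle point, it crosses a nearly flat shelf, falling only a little, without stopping at a minimum: on this path cycloaddition and loss of dinitrogen are one step.

The saddle point and the minima on both sides were optimised at B3LYP-D3(BJ)/def2-SVP in the gas phase, and each further level discussed below is a single point on those geometries. How high is the barrier at the level of the geometries, what energy separates the two sides, and by how much do these numbers differ from level to level? One convention applies from here on: unless the sentence names something else, read every energy as electronic energy at B3LYP-D3(BJ)/def2-SVP in the gas phase and every barrier as measured from the separated molecules. The calculation gives a barrier of 15.0 kcal/mol at B3LYP-D3(BJ)/def2-SVP in the gas phase, in electronic energy, above the separated molecules. For the two sides of the step it finds a reaction energy of -100.5 kcal/mol at B3LYP-D3(BJ)/def2-SVP in the gas phase, in electronic energy, between the separate, relaxed molecules of the two sides.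

Two levels that share one basis set come next, B3LYP/6-31G(d) and B3LYP-D3(BJ)/6-31G(d). The first of the pair assigns the step a barrier of 24.3 kcal/mol at B3LYP/6-31G(d)//B3LYP-D3(BJ)/def2-SVP in the gas phase, in electronic energy, above the separated molecules. Between the two sides it places a reaction energy of -97.4 kcal/mol at B3LYP/6-31G(d)//B3LYP-D3(BJ)/def2-SVP in the gas phase, in electronic energy, between the separate, relaxed molecules of the two sides. From B3LYP-D3(BJ)/def2-SVP to B3LYP/6-31G(d)//B3LYP-D3(BJ)/def2-SVP the barrier, counted from the separated molecules, rises by 9.3 kcal/mol; both barriers are in electronic energy in the gas phase. The second of the pair yields a barrier of 13.4 kcal/mol at B3LYP-D3(BJ)/6-31G(d)//B3LYP-D3(BJ)/def2-SVP in the gas phase, in electronic energy, above the separated molecules. Its counterpart for the two sides is a reaction energy of -100.9 kcal/mol at B3LYP-D3(BJ)/6-31G(d)//B3LYP-D3(BJ)/def2-SVP in the gas phase, in electronic energy, between the separate, relaxed molecules of the two sides. From B3LYP-D3(BJ)/def2-SVP to B3LYP-D3(BJ)/6-31G(d)//B3LYP-D3(BJ)/def2-SVP the barrier, counted from the separated molecules, falls by 1.6 kcal/mol; both barriers are in electronic energy in the gas phase.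

A different functional and a different basis set enter with M06-2X/6-311+G(d,p). The single point there supplies a barrier of 17.5 kcal/mol at M06-2X/6-311+G(d,p)//B3LYP-D3(BJ)/def2-SVP in the gas phase, in electronic energy, above the separated molecules. For the two sides it supplies a reaction energy of -101.1 kcal/mol at M06-2X/6-311+G(d,p)//B3LYP-D3(BJ)/def2-SVP in the gas phase, in electronic energy, between the separate, relaxed molecules of the two sides. From B3LYP-D3(BJ)/def2-SVP to M06-2X/6-311+G(d,p)//B3LYP-D3(BJ)/def2-SVP the barrier, counted from the separated molecules, rises by 2.5 kcal/mol; both barriers are in electronic energy in the gas phase.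

Two further levels remain: ωB97X-D/def2-SVP, which returns to the basis set of the geometries, and ωB97M-V/def2-TZVP. The former assigns the step a barrier of 18.6 kcal/mol at ωB97X-D/def2-SVP//B3LYP-D3(BJ)/def2-SVP in the gas phase, in electronic energy, above the separated molecules. Across the two sides it gives a reaction energy of -102.4 kcal/mol at ωB97X-D/def2-SVP//B3LYP-D3(BJ)/def2-SVP in the gas phase, in electronic energy, between the separate, relaxed molecules of the two sides. From B3LYP-D3(BJ)/def2-SVP to ωB97X-D/def2-SVP//B3LYP-D3(BJ)/def2-SVP the barrier, counted from the separated molecules, rises by 3.6 kcal/mol; both barriers are in electronic energy in the gas phase. The latter yields a barrier of 19.3 kcal/mol at ωB97M-V/def2-TZVP//B3LYP-D3(BJ)/def2-SVP in the gas phase, in electronic energy, above the separated molecules. Its entry for the two sides is a reaction energy of -102.1 kcal/mol at ωB97M-V/def2-TZVP//B3LYP-D3(BJ)/def2-SVP in the gas phase, in electronic energy, between the separate, relaxed molecules of the two sides. From B3LYP-D3(BJ)/def2-SVP to ωB97M-V/def2-TZVP//B3LYP-D3(BJ)/def2-SVP the barrier, counted from the separated molecules, rises by 4.3 kcal/mol; both barriers are in electronic energy in the gas phase.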